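`C1CC1[CH2:6][OH:9].C[CH:2]=[O:7]>>C1CC1[CH:6]=[O:9].C[CH2:2][OH:7]`

`Brc1ccc([CH2:6][OH:9])cc1.C[CH:2]=[O:7]>>Brc1ccc([CH:6]=[O:9])cc1.C[CH2:2][OH:7]`

Each of the two reactions drawn here, read from left to right, is an uncatalysed transfer of two hydrogens from an alcohol to a carbonyl group.

The cyclopropyl member and the 4-bromophenyl member differ at one place: the group on C6. The cyclopropyl group is a three-membered carbon ring. The 4-bromophenyl group is a six-membered benzene ring with bromine on the carbon opposite its point of attachment. Either group is bonded directly to C6, the carbon where H6-C6 breaks.

The alcohol is cyclopropylmethanol in the cyclopropyl member and a benzyl alcohol with bromine on its ring in the 4-bromophenyl member. In each, C6 carries two hydrogens, one of them H6, and the oxygen O9 with its hydrogen H9. The partner in both is acetaldehyde, whose carbonyl carbon C2 carries a methyl group and is double-bonded to O7.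

The bond changes are the same in both members. H6 passes from C6 to C2: H6-C6 breaks and H6-C2 forms. H9 passes from O9 to O7: O9-H9 breaks and H9-O7 forms. C6-O9 rises to a double bond, and C2-O7 drops to a single bond.

Acetaldehyde ends as ethanol in both members. The alcohol ends as cyclopropanecarbaldehyde in the cyclopropyl member and as a benzaldehyde with bromine on its ring in the 4-bromophenyl member.

Every barrier below is an electronic energy in the gas phase; the geometries come from B3LYP-D3(BJ)/def2-SVP for both levels; both members' barriers are counted from the separated molecules; a gap is called only where it is larger than 1.0 kcal/mol.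

At M06-2X/def2-TZVP, the cyclopropyl member has a barrier of 27.4 kcal/mol and the 4-bromophenyl member one of 25.2 kcal/mol, a gap of 2.2 kcal/mol with the 4-bromophenyl member as the lower.

At ωB97M-V/def2-TZVP the calculation gives 28.9 kcal/mol for the cyclopropyl member and 26.7 kcal/mol for the 4-bromophenyl member: the 4-bromophenyl member has the lower barrier, by 2.2 kcal/mol.

From M06-2X/def2-TZVP to ωB97M-V/def2-TZVP the cyclopropyl member's barrier moves by +1.5 kcal/mol and the 4-bromophenyl member's by +1.5 kcal/mol: taken as the 4-bromophenyl member's barrier less the cyclopropyl member's, the gap is -2.2 kcal/mol before the change and after, the same to the tenth.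

Taking the counted pairs of the class together, 250 pairs of 226 reactions, by size, the median move is 1.3 kcal/mol for a barrier and 0.2 kcal/mol for a gap, and eight gaps of ten move by 0.3 kcal/mol or less; among the 124 pairs with a called gap at M06-2X/def2-TZVP the order is the same at ωB97M-V/def2-TZVP for 112, the other way round for none and too close to call for 12; this pair is among those counted.

Where a further pair of the class comes in, take the gap at M06-2X/def2-TZVP as the estimate of the gap at ωB97M-V/def2-TZVP, usually to within 0.3 kcal/mol; a barrier by itself moves by 1.3 kcal/mol in the median, at least twice as far as a gap (0.2 kcal/mol); these numbers leave aside how near either level comes to the truth.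

Here the gap moves by 0.0 kcal/mol, which is within the allowance of 0.3 kcal/mol; the pair's order holds: the 4-bromophenyl member has the lower barrier at M06-2X/def2-TZVP and at ωB97M-V/def2-TZVP.

How often such an estimate holds was counted on some computed cases of the class; for further cases it may hold less often.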